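Which bonds form and which break? `C[CH:5]([CH:10]=[O:3])[CH:13](NN)[OH:4]>>C/[CH:5]=[CH:10]\[OH:3].NN[CH:13]=[O:4]`. I call it the first reaction. I go through the drawing bond by bond. O3-H4 forms. H4-O4 breaks. C5-C13 breaks. One new bond, two lost ones. I commit to that list and turn to the bonds that only change their order. C13-O4 rises to a double bond. C10-C5 rises to a double bond. C10-O3 drops to a single bond. Six bonds in all. I trace them round: O3, H4, O4, C13, C5, C10, and back to O3. The reacting atoms form a ring of six at the transition state.

What is the molecule? It is one open chain. C5 carries a methyl group, the aldehyde carbon C10 and the carbon C13. O3 is the aldehyde oxygen on C10. C13 carries a hydroxyl group, made of O4 and H4, and a hydrazinyl group, two nitrogens in a row. I count the bonds to hydrogen in this reactant. Three on the methyl group. One each on C5, C10 and C13. One on O4. Three on the two nitrogens. Ten.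

Where does everything end up? H4 ends on O3. The aldehyde has become an enol, `C/[CH:5]=[CH:10]\[OH:3]`, with the methyl group and the hydroxyl group on the same side of the new double bond as drawn. The other fragment is `NN[CH:13]=[O:4]`. In it C13 holds O4 as a carbonyl oxygen and keeps the hydrazinyl group. It is a formyl hydrazide. The enol hydroxyl group and the new carbonyl group were absent at the start.

`C[C@H:12]1[C:9](=O)[O:14][C@@H:6]1N>>C/[CH:12]=[CH:6]/N.O=[C:9]=[O:14]`. I call it the second reaction. Same routine. C12-C9 breaks. C6-O14 breaks. I find nothing in the drawing that forms. C6-C12 rises to a double bond. C9-O14 rises to a double bond. Four bonds, four atoms: C12, C9, O14, C6. The reacting atoms form a ring of four at the transition state.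

The molecule is a lactone, a ring of four as drawn. C9 is its carbonyl carbon, with one oxygen outside the ring and O14 inside it. C12 carries a methyl group. C6 carries an amino group and is bonded to O14. C12 and C6 are both marked as stereocentres. I count the bonds to hydrogen again. Three on the methyl group. One on C12. One on C6. Two on the nitrogen. Seven. Every one of these hydrogens stays on its own atom.

The ring comes apart into `C/[CH:12]=[CH:6]/N` and `O=[C:9]=[O:14]`. One fragment is an enamine, with the methyl group on C12 and the amino group on C6, on opposite sides of the new double bond as drawn. The other fragment is carbon dioxide, where C9 holds two doubly bonded oxygens.

Now I put the two drawings next to each other. Alike: each one cuts a carbon-carbon bond. Each one leaves a new carbon-carbon double bond in one fragment and a new carbon-oxygen double bond in the other. Each has a methyl group on one reacting carbon and a nitrogen group on another. Unlike: an open chain here, a small ring there. A loop of six changing bonds here, a loop of four there. A new bond to oxygen in one drawing, none in the other. An enol and a hydrazide against an enamine and carbon dioxide. Much differs, and I keep all of it in view.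

Read off the drawings, in the first reaction a hydrogen is among the atoms whose bonds form or break, in the second reaction none is; both start from one molecule and end as more than one.

All barriers here stand at ωB97M-V/def2-TZVP on geometries from B3LYP-D3(BJ)/def2-SVP in the gas phase; each barrier is counted from the minimum at the reactant end of the path. Zero-point and thermal terms come from a frequency calculation at B3LYP-D3(BJ)/def2-SVP, at 298.15 K. The first reaction's barrier in kcal/mol: electronic energy 24.2; with zero-point energy 20.8; enthalpy 20.8; free energy (harmonic, 1 atm) 20.8; free energy (low modes after Grimme, 1 M) 20.8. The barrier of the second reaction, kind by kind, in kcal/mol: 22.4 (electronic energy), 20.6 (with zero-point energy), 20.8 (enthalpy), 20.3 (free energy, harmonic, 1 atm), 20.4 (free energy, low modes after Grimme, 1 M). From 1 atm to 1 M neither free-energy barrier moves: in each reaction one species becomes one saddle point. Apart from the standard state, the last step moves the first reaction's barrier by about 0.0 and the second's by about +0.2 kcal/mol: the low modes' treatment after Grimme.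

Next I place the hydrogen shuttle beside the ring cleavage: zero-point energy shifts the first reaction's barrier by -3.4 and the second reaction's by -1.8 kcal/mol; 1.6 kcal/mol lies between the two steps, and the lower one is the first reaction's. Counting the bonds to hydrogen off each drawing leads on, and the calculation finds that above 2,500 cm-1 the first reaction has ten modes in the reactant and nine at the saddle point, the second seven and seven; in both the first count equals the number of bonds to hydrogen atoms. H4-O4 is the bond to hydrogen that breaks; in the computed split, the modes above 2,500 cm-1 move the first reaction's barrier by -4.9 and the second's by +0.3 kcal/mol: the first reaction's part is the lower by 5.2 kcal/mol; all other modes together move the first's by +1.5 and the second's by -2.1 kcal/mol. Placed among other computed pairs, the zero-point step is the lower where a hydrogen is among the atoms whose bonds form or break, as in 78 of 100 pairs of this kind. The modes above 2,500 cm-1 are the stretches of the bonds to hydrogen; in the first reaction the hydrogen whose bond breaks has no such stretch at the saddle point, and that stretch's zero-point energy comes off the barrier. Now the oxygen-to-oxygen hydrogen transfer among its own kind: the first reaction's zero-point step, -3.4 kcal/mol, lies between the first and the last tenth of the 445 reactions from one molecule, where a hydrogen goes from oxygen to oxygen: median -3.3, first and last tenth -4.4 and -1.8 kcal/mol. Likewise for the cleavage of the lactone ring among its relatives: the second reaction's zero-point step, -1.8 kcal/mol, lies between the first and the last tenth of the 2,894 reactions from one molecule with no hydrogen among the atoms whose bonds form or break, whose changing bonds close a ring of four: median -1.9, first and last tenth -3.3 and -0.8 kcal/mol. Finally, with the two fragmentations side by side, in electronic energy the first reaction's barrier is the higher by 1.8 kcal/mol; in free energy (low modes after Grimme, 1 M) the two lie within 1.0 kcal/mol of each other: the gap has closed to within that mark.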